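`CC(C)O[C@H](C)[CH:4]=[O+:3][BH3-:5]`

The bonds to be made and broken, H5-C4 and B5-H5, are read off the drawn step `CC(C)O[C@H](C)[CH:4]=[O+:3][BH3-:5]>>CC(C)O[C@H](C)[CH2:4][O:3][BH2:5]`. The step drawn here, read from left to right, is a hydride shift from boron to carbon in the Lewis adduct of a borane and a carbonyl compound. On the left stands the adduct: an aldehyde whose carbonyl oxygen O3 is bonded to the boron atom B5, with three hydrogens on B5, one of them H5. The adduct is drawn as a neutral molecule with two formal charges, negative on B5 and positive on O3. On the right stands a neutral molecule in which O3 links C4 to B5, which now bears two hydrogens, and neither O3 nor B5 carries a formal charge. H5-C4 is the new bond, and it turns C4 from an aldehyde carbon with one hydrogen into a methylene carbon with two. B5-H5 is lost. C4-O3, double in the reactant, drops to a single bond. The substituent on C4 is an isopropoxyethyl group, attached through its stereocentre. In this class one molecule becomes another; a reaction energy here is the product side's energy less the reactant side's, taken between the reactant and the product, each at its lowest located minimum; everything here is at B3LYP-D3(BJ)/def2-SVP in the gas phase, the geometries and harmonic frequencies too. For this step the calculation gives a reaction energy of -40.1 kcal/mol in electronic energy and of -37.3 kcal/mol with zero-point energy: its correction is +2.8 kcal/mol. Every vibration keeps some energy even at absolute zero, its zero-point energy; as many molecules leave as entered, and what changes is how stiff the vibrations are. Whatever the class, over 14,077 computed steps in which one molecule becomes another, the largest with 26 non-hydrogen atoms, the median correction is 0.0 kcal/mol, four in five from -0.9 kcal/mol to +1.8 kcal/mol; a step of an unknown class can go by its electronic reaction energy alone, give or take 1.8 kcal/mol. Among 253 counted steps of this class the median correction is +2.6 kcal/mol; +2.1 kcal/mol to +2.8 kcal/mol holds four in five; the step told here stands at the upper end of that range. To estimate the reaction energy with zero-point energy of a further step of this class, add 2.6 kcal/mol to its electronic reaction energy and allow 0.5 kcal/mol (how far that range reaches from its median); neither margin says how accurate a reaction energy is at this level: each measures the spread of the correction. Here the rule by the count of molecules leaves -40.1 kcal/mol as it stands, and the calculation gives -37.3 kcal/mol: a gap of 2.8 kcal/mol, outside that rule's margin of 1.8 kcal/mol. The class's rule on this step: -40.1 kcal/mol plus 2.6 kcal/mol gives -37.5 kcal/mol, 0.2 kcal/mol from the computed -37.3 kcal/mol, inside the class's margin of 0.5 kcal/mol; on this step the class's rule is the closer of the two.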